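`C[Si](C)(C)[N:7]=[N+:4]=[N-:2].C/[CH:5]=[CH:8]/C#N>>C[Si](C)(C)[N:7]1[N:4]=[N:2][C@H:5](C)[C@H:8]1C#N`

`C[Si](C)(C)[N:7]=[N+:4]=[N-:2].C/[CH:8]=[CH:5]/C>>C[Si](C)(C)[N:7]1[N:4]=[N:2][C@H:5](C)[C@H:8]1C`

The two reactions drawn here belong to one class: read from left to right, each is a 1,3-dipolar cycloaddition of an azide to an alkene.

The cyano member and the methyl member start from the same azide, trimethylsilyl azide: a chain of three nitrogens, N7, N4 and N2, with the silicon group on N7. Each alkene has a double bond between C5 and C8, and each has a methyl group on C5. Both alkenes are drawn trans. In the cyano member the alkene is crotononitrile. In the methyl member it is the plain alkene with a methyl group on each carbon of the double bond.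

The bond changes read the same in both. Two new bonds form, N7-C8 and N2-C5. N7-N4 drops to a single bond, and C8-C5 drops to a single bond. No bond is drawn as breaking completely, and no atom leaves.

The one group that differs sits on C8: a cyano group in the cyano member, a methyl group in the methyl member. C8 gains a bond to N7, so this group stands directly on a reacting atom.

Each product is a five-membered ring of N7, N4, N2, C5 and C8. The ring has a double bond between N4 and N2, and it carries the silicon group on N7, a methyl group on C5 and the varied group on C8.

Either member's barrier starts from the separated molecules; the kind of energy and the medium stay the same throughout: electronic energy, in the gas phase; one set of geometries, from B3LYP-D3(BJ)/def2-SVP, serves both levels; which barrier is the lower is said only for gaps over 1.0 kcal/mol.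

At B3LYP/def2-SVP one finds a barrier of 24.5 kcal/mol for the cyano member and of 26.3 kcal/mol for the methyl member, a gap of 1.8 kcal/mol with the cyano member as the lower.

The cyano member comes to a barrier of 15.5 kcal/mol at B3LYP-D3(BJ)/def2-SVP, the methyl member to one of 17.8 kcal/mol; between the two lies a gap of 2.3 kcal/mol, the cyano member being the lower.

The cyano member's barrier moves by -9.0 kcal/mol from B3LYP/def2-SVP to B3LYP-D3(BJ)/def2-SVP, the methyl member's by -8.5 kcal/mol: the gap (the methyl member's barrier less the cyano member's) goes from +1.8 kcal/mol to +2.3 kcal/mol and so moves by 0.5 kcal/mol.

Taking the counted pairs of the class together, 490 pairs of 505 reactions, the sizes of the moves have these medians: 7.5 kcal/mol for a barrier, 0.6 kcal/mol for a gap; for eight of ten gaps the move is 1.3 kcal/mol or less; among the 267 pairs with a called gap at B3LYP/def2-SVP the order is the same at B3LYP-D3(BJ)/def2-SVP for 218, the other way round for 1 and too close to call for 48; this pair is among those counted.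

As for a further pair of this class, the gap at B3LYP/def2-SVP stands for the gap at B3LYP-D3(BJ)/def2-SVP, give or take 1.3 kcal/mol in eight cases of ten; against a gap's 0.6 kcal/mol, a barrier's own median move is 7.5 kcal/mol: twice as much or more; what is counted is how the change of level carries through a pair, not the error of either level.

For this pair the gap's move is 0.5 kcal/mol: within the 1.3 kcal/mol of eight in ten; the pair's order holds: the cyano member has the lower barrier at B3LYP/def2-SVP and at B3LYP-D3(BJ)/def2-SVP.

How often such an estimate holds was counted on some computed cases of the class; for further cases it may hold less often.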